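`Fc1cc(F)cc([C:8]2=[CH:3][C@@H:4]3O[C@H:1]2[CH:6]=[CH:7]3)c1`

Let me read the drawing. The difluorophenyl group sits on C8. C8 has a double bond to C3. C8 is bonded to C1, and C3 is bonded to C4. C1 and C4 are the two ring-junction carbons, and an oxygen bridges them. C1 also carries C6, and C4 also carries C7. C6 and C7 share a second double bond, with nothing on them but hydrogens. So I have two carbon bridges between C1 and C4. One bears the aryl ring. The other is bare. The whole molecule is `Fc1cc(F)cc([C:8]2=[CH:3][C@H:4]3[CH:7]=[CH:6][C@@H:1]2O3)c1`.

The fork is plain. Path 1 breaks C4-C7 and C1-C6. The bare bridge leaves as acetylene, and what remains becomes a furan with the aryl ring on C8: `Fc1cc(F)cc([C:8]2=[CH:3][C@@H:4]3O[C@H:1]2[CH:6]=[CH:7]3)c1>>Fc1cc(F)cc(-[c:8]2[cH:3][cH:4]o[cH:1]2)c1.[CH:7]#[CH:6]`. Path 2 breaks C4-C3 and C1-C8. The aryl-bearing bridge leaves as an alkyne, and the parent furan is set free: `Fc1cc(F)cc([C:8]2=[CH:3][C@@H:4]3O[C@H:1]2[CH:6]=[CH:7]3)c1>>Fc1cc(F)cc([C:8]#[CH:3])c1.o1[cH:4][cH:7][cH:6][cH:1]1`.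

From the structures one would expect the aryl ring to matter. The forecaster reasoned that on path 2 the ring would sit on a carbon whose bond would be breaking. It reasoned that the ring would conjugate with the forming triple bond. On path 1 the ring should stay a spectator, and bare acetylene should have to form its triple bond with no help. The forecaster expected that path 2 would have the lower barrier.

Energies are given in electronic energy at ωB97M-V/def2-TZVP//B3LYP-D3(BJ)/def2-SVP in the gas phase, unless something else is named, and a barrier is counted from the reactant at its lowest located minimum. On the two barriers: the blind forecast that path 2 would have the lower barrier does not hold: the barrier in electronic energy above the reactant at its lowest located minimum at ωB97M-V/def2-TZVP//B3LYP-D3(BJ)/def2-SVP in the gas phase on path 2, 41.5 kcal/mol, and that on path 1, 41.6 kcal/mol, are about the same.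

Now I go to the saddle points, one at a time. By bond order is meant the Wiberg bond order in the IAO basis, at B3LYP-D3(BJ)/def2-SVP. I start with the loss of acetylene. In the calculation I find 2.23 Å for C4-C7 and 2.09 Å for C1-C6 at the transition state of path 1. Then the loss of the alkyne. The optimised structure has 1.93 Å for C4-C3 and 2.39 Å for C1-C8 at the transition state of path 2. At the transition state of path 2, C1-C8 is further along than C4-C3.

Now I commit on the gap. The barrier in electronic energy above the reactant at its lowest located minimum at ωB97M-V/def2-TZVP//B3LYP-D3(BJ)/def2-SVP in the gas phase of path 1 and that of path 2 lie 0.1 kcal/mol apart, which counts as about the same. For the two paths side by side, path 2 and path 1 lie too close to name a winner.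

What sets the two saddle points apart? I take progress along the breaking bonds. The mean share of their change in bond order that the two breaking bonds have made at the transition state of path 2, 59%, and that at the transition state of path 1, 60%, are about the same. Their balance comes next: the synchronicity at the transition state of path 2, 0.80, is smaller than that at the transition state of path 1, 0.95. On position along the path, the transition state is central in both paths.

Then the end points. The reaction energy in electronic energy between the separate, relaxed molecules of the two sides at ωB97M-V/def2-TZVP//B3LYP-D3(BJ)/def2-SVP in the gas phase on path 2, 14.9 kcal/mol, is lower than that on path 1, 16.2 kcal/mol.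

One last look at the barriers. The barrier in electronic energy above the reactant at its lowest located minimum at B3LYP-D3(BJ)/def2-SVP in the gas phase on path 2, 35.0 kcal/mol, is lower than that on path 1, 36.8 kcal/mol.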